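Student: Which bonds have to be made and broken in `[CH:8]#[N+:2][S-:3].C[C:5](C)=[CH:1]c1ccco1>>C[C:5]1(C)[S:3][N:2]=[CH:8][C@H:1]1c1ccco1`?

Tutor: C8-C1 and S3-C5 have to be made, joining `[CH:8]#[N+:2][S-:3]` to `C[C:5](C)=[CH:1]c1ccco1` and giving `C[C:5]1(C)[S:3][N:2]=[CH:8][C@H:1]1c1ccco1`. The step drawn here, read from left to right, is a 1,3-dipolar cycloaddition of a nitrile sulfide to an alkene. The three-atom partner is a chain of C8, N2 and S3: C8 carries one hydrogen and a triple bond to N2, N2 carries the formal positive charge, and S3 carries the formal negative charge. The alkene partner has its double bond between C1 and C5. C5 bears two methyl groups; C1 bears one hydrogen and a furan ring, attached through the ring carbon next to the ring oxygen. No bond is broken outright: C1-C5 drops to a single bond, and C8-N2, triple in the reactant, is drawn double in the product. The product's new ring has five members. It runs S3, N2, C8, C1, C5 and back to S3. N2 and S3 carry no formal charge there. C1 now bears four different groups and is drawn with one defined configuration.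

The two levels differ in how the energy is computed, not in the structures: the geometries are those of B3LYP-D3(BJ)/def2-SVP; each reaction energy is taken between the separate, relaxed molecules of the two sides; the energies are electronic, in the gas phase. At B3LYP-D3(BJ)/def2-SVP this step's reaction energy is -41.1 kcal/mol; at B3LYP-D3(BJ)/def2-TZVP it is -38.3 kcal/mol, a shift of +2.8 kcal/mol. In this class, with 792 steps counted, the shift has its median at +3.6 kcal/mol; +2.7 kcal/mol to +4.7 kcal/mol holds eight of ten; among those counted, this step lies inside that span. With a further step of this class in hand, the estimate of the reaction energy at B3LYP-D3(BJ)/def2-TZVP is the value at B3LYP-D3(BJ)/def2-SVP plus 3.6 kcal/mol, allowing 1.1 kcal/mol, that span's farthest reach from its median; it is the shift's spread that the margin measures: how near either level comes to the true value is another matter. This step by the rule: -41.1 kcal/mol plus 3.6 kcal/mol comes to -37.5 kcal/mol; the value computed at B3LYP-D3(BJ)/def2-TZVP is -38.3 kcal/mol, 0.8 kcal/mol away, inside the margin. With the geometries unchanged, a better level, ωB97M-V/def2-TZVP, gives this step a reaction energy of -50.5 kcal/mol.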